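Start with the reactant, `C[CH:1]([O:8][NH:2]O)[CH3:3]`, and ask only what the drawing can answer. Two methyl groups sit on C1, one of them C3, and O8 is the third neighbour of C1. O8 is joined to N2, and N2 carries a hydroxyl group and H2. As drawn, the step is `C[CH:1]([O:8][NH:2]O)[CH3:3]>>C[CH-:1]/[O+:8]=[N:2]\O.[CH4:3]`. What must happen to the bonds? C3-H2 forms, while C1-C3 breaks and N2-H2 breaks. In words: H2 comes off N2, C3 comes off C1, and the two depart as methane. The other product carries a negative formal charge on C1 and a positive one on O8.

Before trusting any energy, a sceptic asks where the structures come from. The saddle point and the minima on both sides were optimised at B3LYP-D3(BJ)/def2-SVP, and each further level is a single point on those structures. Two questions stay open. How high is the saddle point for this exchange of partners? And how far does the number differ from level to level?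

What follows is electronic energy at B3LYP-D3(BJ)/def2-SVP in the gas phase wherever nothing else is named, with each barrier counted from the minimum at the reactant end of the path. For the step as drawn, the calculation gives a barrier of 73.9 kcal/mol in electronic energy above the minimum at the reactant end of the path at B3LYP-D3(BJ)/def2-SVP in the gas phase. What separates the two ends of the path? Here the answer is a reaction energy of 42.0 kcal/mol in electronic energy between the minima at the two ends of the path at B3LYP-D3(BJ)/def2-SVP in the gas phase.

Is the barrier tied to that level? The question needs a second level to answer it. The first single point yields a barrier of 80.0 kcal/mol in electronic energy above the minimum at the reactant end of the path at M06-2X/def2-TZVP//B3LYP-D3(BJ)/def2-SVP in the gas phase. For the two ends of the path, this calculation brings a reaction energy of 51.1 kcal/mol in electronic energy between the minima at the two ends of the path at M06-2X/def2-TZVP//B3LYP-D3(BJ)/def2-SVP in the gas phase. What is the shift, counted exactly? In electronic energy in the gas phase, the change from B3LYP-D3(BJ)/def2-SVP to M06-2X/def2-TZVP//B3LYP-D3(BJ)/def2-SVP raises the barrier, counted from the minimum at the reactant end of the path, by 6.1 kcal/mol.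

One more level remains to be questioned in the same way. The second single point yields a barrier of 79.2 kcal/mol in electronic energy above the minimum at the reactant end of the path at ωB97M-V/def2-TZVP//B3LYP-D3(BJ)/def2-SVP in the gas phase. Its figure for the two ends of the path is a reaction energy of 51.1 kcal/mol in electronic energy between the minima at the two ends of the path at ωB97M-V/def2-TZVP//B3LYP-D3(BJ)/def2-SVP in the gas phase. And the shift here? In electronic energy in the gas phase, the change from B3LYP-D3(BJ)/def2-SVP to ωB97M-V/def2-TZVP//B3LYP-D3(BJ)/def2-SVP raises the barrier, counted from the minimum at the reactant end of the path, by 5.3 kcal/mol.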